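What can be read off `O=[C:7]1[CH2:3][CH:4]=[C:5](c2ncco2)[C@H:8](c2ccccc2)[O:6]1` before any calculation is trusted? It is a six-membered ring of five carbons and one oxygen. C7 is the carbonyl carbon, joined to the ring oxygen O6 on one side and to the methylene carbon C3 on the other. C3 is joined to C4, and C4 carries the ring's double bond to C5. C5 bears the oxazolyl group. C8 stands between C5 and O6 and bears the phenyl group.

Which bonds have to change? Comparing the two sides, C3-C7 breaks and C8-O6 breaks, and C7 leaves with O6 and its carbonyl oxygen as `O=[C:7]=[O:6]`. O6-C7 rises to a double bond, C3-C4 rises to a double bond, C5-C8 rises to a double bond, and C4-C5 drops to a single bond. That list is the same on both paths. The fork lies in the geometry of the new alkene at C5-C8: one path ends in the Z-alkene `C=C/C(=C/c1ccccc1)c1ncco1`, the other in the E-alkene `C=C/C(=C\c1ccccc1)c1ncco1`. With the same bond changes on both sides, what could tell the two paths apart?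

The forecaster reasoned that the phenyl group on C8 would decide it. That group would sit either inside the forming diene, cis to the vinyl arm, or outside it, cis to the oxazolyl group. The forecaster pictured the inside place as the E-alkene path and the outside place as the Z-alkene path. The inside phenyl group was expected to be costly, pushed toward the hydrogens on C3 and toward the carbon dioxide still partly bonded. The outside phenyl group should meet only the oxazolyl group, a slim ring that could twist aside. The forecaster thought that the rest of the molecule would act equally on both paths. The forecaster expected that the Z-alkene path would lie below the other, and it guessed a size for the gap.

Energies are given in electronic energy at ωB97M-V/def2-TZVP//B3LYP-D3(BJ)/def2-SVP in the gas phase, unless something else is named, and a barrier is counted from the reactant at its lowest located minimum. The blind forecast that the Z-alkene path would have the lower barrier holds: the barrier in electronic energy above the reactant at its lowest located minimum at ωB97M-V/def2-TZVP//B3LYP-D3(BJ)/def2-SVP in the gas phase on the Z-alkene path, 42.9 kcal/mol, is lower than that on the E-alkene path, 46.9 kcal/mol. As for the size of the gap, the blind forecast of 2.5 kcal/mol for the gap by which the Z-alkene path would lie below the other, both barriers taken in electronic energy above the reactant at its lowest located minimum at ωB97M-V/def2-TZVP//B3LYP-D3(BJ)/def2-SVP in the gas phase, came out 1.5 kcal/mol too small, which counts as a hit.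

Two heights still leave the structures behind them to be looked at. What has to be known next is how far each bond has gone on each path. Charges are IAO charges and bond orders are Wiberg bond orders in the IAO basis, at B3LYP-D3(BJ)/def2-SVP. The Z-alkene path has lengths of 1.75 Å for C3-C7 and 2.22 Å for C8-O6 at the Z-alkene transition state. Is one bond going on its own there? At the Z-alkene transition state, C3-C7 is less advanced than C8-O6. The E-alkene path has lengths of 1.80 Å for C3-C7 and 2.22 Å for C8-O6 at the E-alkene transition state. Asked the same of this structure, the calculation has it that at the E-alkene transition state, C8-O6 is further along than C3-C7. And where along the way do these structures stand? The transition state is central in both paths.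

With both paths followed to their transition states, the comparison can be stated plainly. The Z-alkene path is favoured over the E-alkene path, of the paths computed. As a figure, the barrier in electronic energy above the reactant at its lowest located minimum at ωB97M-V/def2-TZVP//B3LYP-D3(BJ)/def2-SVP in the gas phase of the Z-alkene path lies 4.0 kcal/mol below that of the E-alkene path.

Where could a sceptic look for a difference between the two structures? One length is the place to start: C3-C7 at the Z-alkene transition state, 1.75 Å, is shorter than that bond at the E-alkene transition state, 1.80 Å. What of the remaining distance and the charges on the reacting atoms? The two paths are about the same in the C8-O6 distance, the charge on C3, the charge on C8, the charge on O6 and the charge on C7, all at the transition state. What of the far end of the reaction, the two alkenes beside carbon dioxide? The reaction energy in electronic energy between the separate, relaxed molecules of the two sides at ωB97M-V/def2-TZVP//B3LYP-D3(BJ)/def2-SVP in the gas phase on the E-alkene path, 5.0 kcal/mol, and that on the Z-alkene path, 5.2 kcal/mol, are about the same. A sceptic's final check is the energy method itself, and the geometry's own level gets a say too: the barrier in electronic energy above the reactant at its lowest located minimum at B3LYP-D3(BJ)/def2-SVP in the gas phase on the Z-alkene path, 36.6 kcal/mol, is lower than that on the E-alkene path, 39.5 kcal/mol.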